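Picture what the forecaster had in front of it. It had two drawn structures, the list of bonds that change, and the name of the method. It had no geometry, no energy and no frequency. You are in the same position for the next few minutes, so look at the drawings with me.

The reactant is `O=C1C[CH:1]([C:3]#[N:2])C1`, a four-membered ring that carries a ketone group on one ring carbon and a cyano group on the ring carbon opposite. The product is `O=C1C[CH:1]([N+:2]#[C-:3])C1`, with the same ring and the same ketone group. What has changed? In the reactant, C1 is bonded to C3 of the cyano group. In the product, C1 is bonded to N2, and C3 is the free end with a formal negative charge next to a formally positive N2. So C1-C3 breaks and C1-N2 forms, and nothing else in the drawing is touched.

How did the forecaster get from there to numbers? The forecaster pictured the two-atom unit swinging round past C1, so that C1 would bridge C3 and N2 in a triangle. The forecaster reasoned that a strong carbon-carbon bond would have to give way before the new bond to nitrogen could pay for it, and it reasoned that the climb should be set accordingly. It thought that a secondary carbon should migrate somewhat more easily than a primary one. The forecaster judged that the ketone group, not conjugated with C1, should have only an inductive say. To the forecaster the triangle should be close to symmetric, so it guessed a central transition state. For the lengths it expected both contacts to be stretched past ordinary single bonds, with the one to N2 expected to be the shorter of the two.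

Now to the optimised saddle point. Is it a true one? The calculation finds a single imaginary frequency of 450i cm-1. Start with the new contact, where the structure has C1-N2 at 1.86 Å at the transition state, and the forecast of 1.86 Å for C1-N2 came out exactly right, which counts as a hit. For scale, the finished bond in the isonitrile shows C1-N2 at 1.41 Å at the product end of the path. Then the old contact: from C1-C3 at 1.46 Å at the reactant end of the path, the geometry arrives at C1-C3 at 1.78 Å at the transition state. On that distance, the forecast of 1.90 Å for C1-C3 came out 0.12 Å too long, which counts as a hit. The guess that the contact to N2 would be the shorter of the two did not hold, though: it is the longer one.

How much bonding is left in each contact? One convention before the answer: bond orders are Wiberg bond orders in the IAO basis and charges are IAO charges, at B3LYP-D3(BJ)/def2-SVP. The triangle carries a bond order of 0.55 for C1-C3 at the transition state and a bond order of 0.44 for C1-N2. Expressed as progress, on average the two forming and breaking bonds stand at 45% of their change in bond order. Where on the path does that put the saddle point? The blind forecast that the transition state would be central holds: the transition state is central.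

You may also ask what the atoms carry as the unit swings. C3 goes from a charge of 0.12 e on C3 at the reactant end of the path to a charge of -0.08 e on C3 at the transition state. C1 goes from a charge of -0.14 e on C1 at the reactant end of the path to a charge of 0.00 e on C1 at the transition state.

That leaves the energies, and here too a convention comes in front: energies are given in electronic energy at ωB97M-V/def2-TZVP//B3LYP-D3(BJ)/def2-SVP in the gas phase, unless something else is named, and a barrier is counted from the minimum at the reactant end of the path. The two ends of the path are separated by a reaction energy in electronic energy between the minima at the two ends of the path at ωB97M-V/def2-TZVP//B3LYP-D3(BJ)/def2-SVP in the gas phase that comes to 19.7 kcal/mol. How high is the pass between them? The computed profile has a barrier in electronic energy above the minimum at the reactant end of the path at ωB97M-V/def2-TZVP//B3LYP-D3(BJ)/def2-SVP in the gas phase that comes to 60.0 kcal/mol. Set against this figure, the blind forecast of 54.0 kcal/mol for the barrier in electronic energy above the minimum at the reactant end of the path at ωB97M-V/def2-TZVP//B3LYP-D3(BJ)/def2-SVP in the gas phase came out 6.0 kcal/mol too low.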